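How far along its path does the saddle point of this step lie, and does the step go with its class: `C1CC1[C@@H]1C[C@H:8]2[CH:1]=[CH:5][C@@H:7]1[N:6]=[N:3]2>>C1CC1[C@@H]1C[CH:8]=[CH:1][CH:5]=[CH:7]1.[N:3]#[N:6]`?

Begin with the groups, as the structures draw them. The carbons that lose nitrogen are C7 and C8, and each of them bears one hydrogen and no other substituent. C7 is bonded to N6, to C5 and to a ring carbon that carries a cyclopropyl group. C8 is bonded to N3, to C1 and to a methylene group, and that methylene group is the link to the carbon with the cyclopropyl group. The cyclopropyl group therefore stands on a neighbour of C7, and the neighbour on the matching side of C8 bears hydrogens alone. N3 and N6 carry no group at all: each is bonded to the other and to one carbon. C1 and C5 bear one hydrogen each.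

The reactant `[CH:1]1=[CH:5][C@@H:7]2[N:6]=[N:3][C@H:8]1C[C@H]2C1CC1` is a bicycle with C7 and C8 as its bridgeheads. Three bridges of two atoms each join them: N6 and N3, linked by a double bond; C5 and C1, linked by a double bond; and the carbon with the cyclopropyl group, linked by a single bond to the methylene group.

The step drawn here, read from left to right, is a retro-Diels-Alder loss of dinitrogen from the bicyclic adduct of an azine and an alkene.

Now follow the atoms through the step. C8-N3 breaks and N6-C7 breaks, and these are the two bonds drawn as breaking. No new bond forms between atoms that were apart in the reactant. The two nitrogens leave as `[N:3]#[N:6]`, and N3-N6, drawn double in the reactant, is drawn triple there. In the carbon bridge and at the bridgeheads, C8-C1 rises to a double bond, C7-C5 rises to a double bond, and C5-C1 drops to a single bond. The remaining molecule is `C1=CC[C@@H](C2CC2)C=C1`, a six-membered carbon ring with two double bonds, a methylene group and the carbon that bears the cyclopropyl group. That carbon and the methylene group are carried over as they stand, with none of their bonds drawn as changing.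

Counted from the minimum at the reactant end of the path, the energies are electronic, at B3LYP-D3(BJ)/def2-SVP in the gas phase; how far a bond has come is measured by the share made of its change in Wiberg bond order from end to end of the path. This step's barrier is 6.8 kcal/mol and its reaction energy -36.9 kcal/mol. The saddle point in numbers: C8-N3 1.83 Å (bond order 0.58) and N6-C7 1.82 Å (bond order 0.59). At the saddle point the two breaking bonds have come 37% of their way on the mean; its class, 376 steps computed alike, has a median of 39%, with eight of ten from 36% to 42%: this step lies at the lower edge of that span, within a point of its end. Of these steps the half with a reaction energy of -35.3 kcal/mol or under has its saddle points at a median of 38%, the other half at 39%: within a point of each other: in this class the two halves do not part; this step is of the more downhill half. Beside two other classes computed alike, from the most downhill on, each with its median reaction energy and the median of how far the bonds have come at its saddle points: this step's class, 376 steps: -35.3 kcal/mol, 39%; a 1,3-dipolar cycloaddition of a diazo compound to a thiocarbonyl group, 64 steps: -21.1 kcal/mol, 32%; an azide-tetrazole ring closure, 421 steps: +1.0 kcal/mol, 36%. In this step's class the bonds have come within 3 points of the class's median in eight of ten or more of the steps: so much to allow for on a next step of the class. At the more reliable ωB97M-V/def2-TZVP the median reaction energy for the azide-tetrazole ring closure would be about -5 kcal/mol in place of +1.0 kcal/mol, so over half of the steps counted for it are downhill, not uphill.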